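`O=[c:4]1[o:8][n:2][c:7](-[c:1]2ccc(-c3cccc(F)c3)nc2)[o:3]1`

A: Start from the bonds. C1-N2 forms, C1-C7 breaks, N2-O8 breaks and C4-O3 breaks. C7-O3 rises to a double bond, and O8-C4 rises to a double bond. The 3-fluorophenyl member shows the whole change: `O=[c:4]1[o:8][n:2][c:7](-[c:1]2ccc(-c3cccc(F)c3)nc2)[o:3]1>>O=[C:4]=[O:8].Fc1cccc(-c2cc[c:1]([N:2]=[C:7]=[O:3])cn2)c1`.

B: Where do those atoms sit at the start?

A: The reactant `O=[c:4]1[o:8][n:2][c:7](-[c:1]2ccc(-c3cccc(F)c3)nc2)[o:3]1` carries a five-membered ring. That ring holds C4, O8, N2, C7 and O3, and C4 also bears a carbonyl oxygen. C7 is joined to C1, a carbon of the pyridine ring.

B: And at the finish?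

A: C4 and O8 depart as `O=C=O`. C1 ends up on N2 in the isocyanate `[O:3]=[C:7]=[N:2][c:1]1ccc(-c2cccc(F)c2)nc1`, where N2, C7 and O3 form a chain. C7 and N2 are neighbours in the ring, so C1 shifts across one ring bond.

B: What differs from member to member?

A: One group, and none of its atoms is a labelled atom. It sits on the pyridine ring across from C1, on the carbon next to the ring nitrogen.

B: Sort the twelve by what can be read from the drawings.

A: Take the atom that joins the group to the pyridine. Seven join through a ring carbon: phenyl, 3-fluorophenyl, 4-fluorophenyl, 2-chlorophenyl, 3-cyanophenyl, pentafluorophenyl and 4-pyridyl. Three join through a saturated carbon: benzyl, tert-butyl and (methoxycarbonyl)methyl, the last drawn as `COC(=O)Cc1ccc(-c2noc(=O)o2)cn1`. The isopropoxy group of `CC(C)Oc1ccc(-c2noc(=O)o2)cn1` joins through oxygen, and the acetyl(methyl)amino group of `CC(=O)N(C)c1ccc(-c2noc(=O)o2)cn1` joins through nitrogen.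

B: And inside the set of seven?

A: The outer ring carries one fluorine in two members, at different places, a chlorine beside the link in the 2-chlorophenyl member, a cyano group in the 3-cyanophenyl member and five fluorines in the pentafluorophenyl member. In the 4-pyridyl member the outer ring has a nitrogen of its own.

B: That leaves the open questions. How high is the barrier, and does the joining atom sort the members?

A: One convention comes before any energy: unless something else is named, an energy here is an electronic energy at ωB97M-V/def2-TZVP on geometries from B3LYP-D3(BJ)/def2-SVP in the gas phase, and a barrier is counted from the reactant at its lowest located minimum.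

B: Then let me have all twelve at once.

A: In rising order of the barrier in electronic energy above the reactant at its lowest located minimum at ωB97M-V/def2-TZVP//B3LYP-D3(BJ)/def2-SVP in the gas phase: the isopropoxy member, 44.3 kcal/mol, and the 3-cyanophenyl member, 44.5 kcal/mol, and the tert-butyl member, 44.5 kcal/mol, and the (methoxycarbonyl)methyl member, 44.6 kcal/mol, and the 4-fluorophenyl member, 44.6 kcal/mol, and the 3-fluorophenyl member, 44.8 kcal/mol, and the 4-pyridyl member, 44.9 kcal/mol, and the phenyl member, 44.9 kcal/mol, and the 2-chlorophenyl member, 45.0 kcal/mol, and the benzyl member, 45.0 kcal/mol, and the pentafluorophenyl member, 45.0 kcal/mol, and the acetyl(methyl)amino member, 45.1 kcal/mol, about the same.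

B: How wide is the whole spread?

A: The series spans a range of 0.8 kcal/mol between the lowest and the highest value of the barrier in electronic energy above the reactant at its lowest located minimum at ωB97M-V/def2-TZVP//B3LYP-D3(BJ)/def2-SVP in the gas phase in the series. Beside it stands a range of 1.1 kcal/mol between the lowest and the highest value of the barrier in electronic energy above the reactant at its lowest located minimum at B3LYP-D3(BJ)/def2-SVP in the gas phase in the series.

B: Now the reaction energy. Does it shift with the group?

A: Begin with the group joined through oxygen, where the calculation arrives at a reaction energy for the isopropoxy member of -36.0 kcal/mol in electronic energy between the separate, relaxed molecules of the two sides at ωB97M-V/def2-TZVP//B3LYP-D3(BJ)/def2-SVP in the gas phase. The group joined through nitrogen comes out with a reaction energy for the acetyl(methyl)amino member of -36.4 kcal/mol in electronic energy between the separate, relaxed molecules of the two sides at ωB97M-V/def2-TZVP//B3LYP-D3(BJ)/def2-SVP in the gas phase. For a saturated carbon link, take a reaction energy for the tert-butyl member of -38.0 kcal/mol in electronic energy between the separate, relaxed molecules of the two sides at ωB97M-V/def2-TZVP//B3LYP-D3(BJ)/def2-SVP in the gas phase. Among the ring-carbon links there is a reaction energy for the phenyl member of -38.1 kcal/mol in electronic energy between the separate, relaxed molecules of the two sides at ωB97M-V/def2-TZVP//B3LYP-D3(BJ)/def2-SVP in the gas phase. Beside that stands a reaction energy for the pentafluorophenyl member of -39.2 kcal/mol in electronic energy between the separate, relaxed molecules of the two sides at ωB97M-V/def2-TZVP//B3LYP-D3(BJ)/def2-SVP in the gas phase.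

B: Turn to the saddle point itself. Which of the four bonds has come furthest there, and what is your yardstick?

A: The yardstick first: by bond order is meant the Wiberg bond order in the IAO basis, at B3LYP-D3(BJ)/def2-SVP. Where the path stands is simple to state: the transition state is central in all twelve members. On the bond to the migrating carbon, C1-N2 stands at 15% of its change in bond order at the transition state of the phenyl member, and C1-C7 stands at 20% of its change in bond order. In the ring itself, N2-O8 stands at 65% of its change in bond order, and C4-O3 stands at 78% of its change in bond order. Over all four, the four forming and breaking bonds have made 45% of their change in bond order on average.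

B: How evenly do they change?

A: The phenyl member has a synchronicity of 0.60 at the transition state of the phenyl member.

B: Does C4-O3 stand at one value across the groups?

A: Compare the two heteroatom links: C4-O3 stands at 76% of its change in bond order at the transition state of the isopropoxy member, and C4-O3 stands at 77% of its change in bond order at the transition state of the acetyl(methyl)amino member. Two members from the set of seven: C4-O3 stands at 81% of its change in bond order at the transition state of the 3-cyanophenyl member, and C4-O3 stands at 83% of its change in bond order at the transition state of the pentafluorophenyl member.

B: What about the migrating carbon in the member joined through oxygen?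

A: There, at the transition state of the isopropoxy member, C1-C7 and C1-N2 are about equally far along.

B: And in the pentafluorophenyl member?

A: Its two bonds at C1 read differently: C1-N2 stands at 14% of its change in bond order at the transition state of the pentafluorophenyl member, and C1-C7 stands at 20% of its change in bond order.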